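Given `[H]/N=C\[NH:9][O:3][CH2:2]O>>[H]/N=C\[N@@H+:9]([O-:3])[CH2:2]O`, where C2-N9 has to be made and C2-O3 has to be broken, what goes on at these atoms, and what do I carry over to the barrier of a further step of this sort?

The steps of one class all share one pattern of changing bonds between the same elements; in this step a carbon-nitrogen bond forms and a carbon-oxygen bond breaks; the members are steps that start from one molecule, taken from two public data sets and computed anew. Membership goes by the changing bonds and by which of them share an atom, not by what else the molecule bears; the largest member has 10 non-hydrogen atoms.

Let us read the reactant, `[H]/N=C\[NH:9][O:3][CH2:2]O`, from one end to the other. It is an open chain with no ring in it, and no atom in it bears a formal charge. At one end stands a nitrogen that carries a hydrogen and is doubly bonded to a carbon. That carbon carries a hydrogen of its own and is singly bonded to N9. N9 carries one hydrogen and is bonded onward to O3, and O3 is bonded to C2. C2 is a methylene carbon that also bears a hydroxyl group, which gives it two oxygens as drawn, O3 and the hydroxyl oxygen. C2 is the atom common to both changing bonds, and O3 and N9, the two other reacting atoms, are bonded to each other.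

The product, `[H]/N=C\[N@@H+:9]([O-:3])[CH2:2]O`, has C2-N9 as its new bond. N9 now bears four different partners, namely C2, O3, its hydrogen and the carbon of the double bond, together with a formal positive charge, and the drawing specifies one configuration at this centre. O3 is now bonded to N9 alone and bears a formal negative charge. The hydroxyl oxygen is now the one oxygen on C2.

B3LYP-D3(BJ)/def2-SVP for energies, geometries and harmonic frequencies alike, an ideal gas at 298.15 K and 1 atm; in this class one molecule passes through the saddle point, and barriers count from the minimum at the reactant end of the path. A Gibbs free energy of activation adds to the electronic barrier the changes in zero-point energy, thermal enthalpy and, times minus the temperature, entropy. This step's barrier goes from 68.7 kcal/mol in electronic energy to 67.0 kcal/mol in free energy: by -1.7 kcal/mol. 111 of this class's steps give a median correction of -1.6 kcal/mol; their middle four fifths span -2.4 kcal/mol to -0.5 kcal/mol; the step told here lies inside that range. On a further step of the class take 1.6 kcal/mol off the electronic barrier and keep a margin of 1.1 kcal/mol: that held in at least four of five counted steps. The rule's answer for this step is 67.1 kcal/mol, the calculated barrier 67.0 kcal/mol; they part by 0.1 kcal/mol: inside the margin.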